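What becomes of a barrier when the group you change never touches a reacting atom? Look at the two reactions. The 4-fluorophenyl member is `C[C:9]([CH:6]=[CH2:2])=[CH2:4].Fc1ccc(C[CH:1]=[O:8])cc1>>C[C:9]1=[CH:6][CH2:2][O:8][C@@H:1](Cc2ccc(F)cc2)[CH2:4]1`, and the dimethylcarbamoyl member is `C[C:9]([CH:6]=[CH2:2])=[CH2:4].CN(C)C(=O)C[CH:1]=[O:8]>>CN(C)C(=O)C[C@H:1]1[CH2:4][C:9](C)=[CH:6][CH2:2][O:8]1`. Both start from the diene `C=CC(=C)C`, and you meet it with the aldehyde `O=CCc1ccc(F)cc1` in one case and `CN(C)C(=O)CC=O` in the other.

Read the labels. C4-C1 forms, C2-O8 forms, and a six-membered ring closes. C1-O8, C2-C6 and C4-C9 drop to single bonds, and C6-C9 rises to a double bond. Where is the change? Neither C1 nor O8 carries the group. C1 bears a methylene, and that methylene carries the 4-fluorophenyl group in one member and the dimethylcarbamoyl group in the other. The change sits further off, one atom beyond the neighbour of C1.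

That leaves you with open questions. Does the barrier respond to a change at that distance? Does the bond at C1 respond, and does the bond at O8?

Start with the barrier. For the energies, energies are given in electronic energy at ωB97M-V/def2-TZVP//B3LYP-D3(BJ)/def2-SVP in the gas phase and a barrier is counted from the separated molecules, unless something else is named. Across the pair, from the dimethylcarbamoyl member to the 4-fluorophenyl member the barrier in electronic energy above the separated molecules at ωB97M-V/def2-TZVP//B3LYP-D3(BJ)/def2-SVP in the gas phase goes up by 1.4 kcal/mol, from 22.8 kcal/mol to 24.2 kcal/mol.

Now turn to each transition state. The bond orders are of Wiberg's kind, in the IAO basis, at B3LYP-D3(BJ)/def2-SVP. The bond to ask about next is C4-C1, at the carbon that bears the methylene, and then its partner C2-O8. Which of the two has come further in each member? In the calculation, at the transition state of the dimethylcarbamoyl member, C4-C1 is further along than C2-O8, and at the transition state of the 4-fluorophenyl member, C4-C1 is further along than C2-O8. Now set the two structures side by side, bond by bond: the two members are about the same in the C4-C1 distance, the C2-O8 distance, the mean share of their change in bond order that the two forming bonds have made and the synchronicity, all at the transition state. Where on the path do you stand at this point? Here the transition state is central in both members.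

And where does the step end? Comparing the two products with their starting molecules, the reaction energy in electronic energy between the separate, relaxed molecules of the two sides at ωB97M-V/def2-TZVP//B3LYP-D3(BJ)/def2-SVP in the gas phase for the dimethylcarbamoyl member, -29.0 kcal/mol, and that for the 4-fluorophenyl member, -29.0 kcal/mol, are about the same.

Last, go back to the barrier and look at it once more: the barrier in electronic energy above the separated molecules at B3LYP-D3(BJ)/def2-SVP in the gas phase for the dimethylcarbamoyl member, 16.4 kcal/mol, is lower than that for the 4-fluorophenyl member, 17.8 kcal/mol.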